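Start with the drawing, `CC(=O)[C:4]#[N+:7][O-:2].C1C[C:3](=[O:1])C1>>CC(=O)[C:4]1=[N:7][O:2][C:3]2(CCC2)[O:1]1`, and with what sits on the two carbons involved: an acetyl group on C4, and two ring methylene groups on C3. The step drawn here, read from left to right, is a 1,3-dipolar cycloaddition of a nitrile oxide to a carbonyl group. On the left stand two separate molecules. The first, `CC(=O)[C:4]#[N+:7][O-:2]`, is the nitrile oxide: C4 is triply bonded to N7, which bears a formal positive charge, and N7 is bonded to O2, which bears a formal negative charge. The second, `[O:1]=[C:3]1CCC1`, is cyclobutanone, a ring of four carbons in which C3 is the carbonyl carbon and O1 the carbonyl oxygen. On the right stands one molecule, `CC(=O)[C:4]1=[N:7][O:2][C:3]2(CCC2)[O:1]1`, and neither N7 nor O2 carries a formal charge there. Two bonds form, C4-O1 and O2-C3, and the new ring holds five atoms. O1-C3 drops to a single bond. C4-N7 is drawn as a double bond on this side. C3 now carries two oxygens, O1 and O2, and is shared by the new ring and the ring of four carbons, which makes the product a spiro compound.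

One set of geometries, optimised at B3LYP-D3(BJ)/def2-SVP, serves both levels; each reaction energy is taken between the separate, relaxed molecules of the two sides; all energies are electronic energies in the gas phase. This step's reaction energy reads -26.8 kcal/mol at B3LYP/def2-SVP and -31.6 kcal/mol at B3LYP-D3(BJ)/def2-SVP; the shift is -4.8 kcal/mol. For this class (73 counted steps), the shift has its median at -5.1 kcal/mol; -5.7 kcal/mol to -4.2 kcal/mol holds eight of ten; this step, one of those counted, lies inside that span. For a further step in this class, take 5.1 kcal/mol off the value at B3LYP/def2-SVP, and the result estimates that step's reaction energy at B3LYP-D3(BJ)/def2-SVP, with a margin of 0.9 kcal/mol, as far as that span reaches from the median; the margin tells how well the one level can stand in for the other in this class, not how accurate either is. On this step: -26.8 kcal/mol less 5.1 kcal/mol gives -31.9 kcal/mol, against -31.6 kcal/mol at B3LYP-D3(BJ)/def2-SVP, a gap of 0.3 kcal/mol, inside the margin. With the geometries unchanged, a better level, ωB97M-V/def2-TZVP, gives this step a reaction energy of -39.4 kcal/mol.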